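The reaction as drawn sets out the groups on and next to the reacting atoms: `CC(=O)[C:3]#[N+:2][N-:7]C.FC(F)(F)[N:1]=[CH2:6]>>CC(=O)[C:3]1=[N:2][N:7](C)[CH2:6][N:1]1C(F)(F)F`. As drawn, from left to right, this step is a 1,3-dipolar cycloaddition of a nitrile imine to an imine. In the nitrile imine, an acetyl group sits on C3 and a methyl group on N7; C3 is triple-bonded to N2, which bears the formal positive charge, while N7 bears the formal negative charge. The imine carries a trifluoromethyl group on N1, and its other reacting atom, C6, is a methylene end with two hydrogens. N1 and C6 are joined by a double bond. The product, `CC(=O)[C:3]1=[N:2][N:7](C)[CH2:6][N:1]1C(F)(F)F`, carries no formal charges. Its ring has five atoms, in the order C3, N2, N7, C6, N1. Two bonds are new on the product side: C3-N1 forms between the acetyl-bearing carbon of the nitrile imine and the nitrogen of the imine, and N7-C6 forms between the methyl-bearing nitrogen of the nitrile imine and the methylene carbon. No link between two atoms is gone. C3-N2 drops to a double bond, and N1-C6 drops to a single bond. The two levels differ in how the energy is computed, not in the structures: the geometries are those of B3LYP-D3(BJ)/def2-SVP; the energies are electronic, in the gas phase; reaction energies are differences between the separate, relaxed molecules of the two sides. For this step the calculation gives a reaction energy of -61.6 kcal/mol at B3LYP-D3(BJ)/def2-SVP and of -63.3 kcal/mol at ωB97M-V/def2-TZVP: the reaction energy shifts by -1.7 kcal/mol. Within the class, over 49 counted steps, the shift has a median of -3.0 kcal/mol, eight of ten from -4.9 kcal/mol to -1.7 kcal/mol; among those counted, this step lies at the upper end of that span. For a further step in this class, the reaction energy at ωB97M-V/def2-TZVP is estimated as the one at B3LYP-D3(BJ)/def2-SVP less 3.0 kcal/mol; 1.9 kcal/mol is the margin, that span's farthest reach from its median; the margin tells how well the one level can stand in for the other in this class, not how accurate either is. Worked on this step, -61.6 kcal/mol less 3.0 kcal/mol makes -64.6 kcal/mol, against -63.3 kcal/mol at ωB97M-V/def2-TZVP, 1.3 kcal/mol away, inside the margin.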